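What do the drawn structures put on the reacting atoms? The azide `N#CC[N:6]=[N+:4]=[N-:5]` carries its cyanomethyl group on N6, with N4 in the middle and N5 bare at the end of the chain. The alkyne `COC(=O)C[C:8]#[CH:7]` carries a methylene with the ester group on C8, and C7 bears a hydrogen. The drawing leaves one thing open: which end of the azide meets which end of the alkyne. Two products can be drawn from these same two molecules, each with a five-membered ring.

On the substituted carbon at substituted nitrogen path, `N#CC[N:6]=[N+:4]=[N-:5].COC(=O)C[C:8]#[CH:7]>>COC(=O)C[c:8]1[n:6](CC#N)[n:4][n:5][cH:7]1`, N6-C8 and N5-C7 form, and the product is `COC(=O)C[c:8]1[cH:7][n:5][n:4][n:6]1CC#N`. Its ring has the cyanomethyl group and the ester arm on the bonded neighbours N6 and C8. On the substituted carbon at terminal nitrogen path, `N#CC[N:6]=[N+:4]=[N-:5].COC(=O)C[C:8]#[CH:7]>>COC(=O)C[c:8]1[n:5][n:4][n:6](CC#N)[cH:7]1`, N6-C7 and N5-C8 form, and the product is `COC(=O)C[c:8]1[cH:7][n:6](CC#N)[n:4][n:5]1`. Its ring has C7 standing between N6 and C8. N4 makes no new bond on either path, and it ends between N5 and N6 in each ring.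

A sceptic wants two things before ranking anything: how high each path stands above the separated molecules, and what its transition state looks like. What might one expect from the structures alone? The forecaster reasoned that a methylene would insulate the ester group from the triple bond and the cyano group from the azide. It expected a weak electronic preference between the two orientations, with both partners close to neutral. The two arms would stand side by side when C8 bonds to N6, and they should force extra bending of the alkyne at its substituted end. When C8 bonds to N5 the arms would lie on opposite sides of the ring, and the substituted carbon should approach the least encumbered end of the azide. The forecaster expected that the substituted carbon at terminal nitrogen path would have the lower barrier, and it guessed a figure for the gap.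

The setting, unless another is named: electronic energy, ωB97M-V/def2-TZVP//B3LYP-D3(BJ)/def2-SVP, the gas phase, with a barrier measured from the separated molecules. The blind forecast that the substituted carbon at terminal nitrogen path would have the lower barrier does not hold: the barrier in electronic energy above the separated molecules at ωB97M-V/def2-TZVP//B3LYP-D3(BJ)/def2-SVP in the gas phase on the substituted carbon at terminal nitrogen path, 19.1 kcal/mol, is higher than that on the substituted carbon at substituted nitrogen path, 15.7 kcal/mol. As for the size of the gap, the blind forecast of 1.5 kcal/mol for the gap by which the substituted carbon at terminal nitrogen path would lie below the other, both barriers taken in electronic energy above the separated molecules at ωB97M-V/def2-TZVP//B3LYP-D3(BJ)/def2-SVP in the gas phase, came out 4.9 kcal/mol too large.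

How wide is the gap between the two barriers? In the calculation, the barrier in electronic energy above the separated molecules at ωB97M-V/def2-TZVP//B3LYP-D3(BJ)/def2-SVP in the gas phase of the substituted carbon at substituted nitrogen path lies 3.4 kcal/mol below that of the substituted carbon at terminal nitrogen path. The substituted carbon at substituted nitrogen path is favoured over the substituted carbon at terminal nitrogen path, of the paths computed.

What do the two products come to? For the full reaction, the reaction energy in electronic energy between the separate, relaxed molecules of the two sides at ωB97M-V/def2-TZVP//B3LYP-D3(BJ)/def2-SVP in the gas phase on the substituted carbon at terminal nitrogen path, -76.7 kcal/mol, is higher than that on the substituted carbon at substituted nitrogen path, -78.2 kcal/mol.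

Now the transition states, and what has to be known about them. Bond orders are Wiberg bond orders in the IAO basis and charges are IAO charges, at B3LYP-D3(BJ)/def2-SVP. Where on its path does each saddle point sit? The transition state is early in both paths. How evenly do the two new bonds grow on each path? The synchronicity at the transition state of the substituted carbon at substituted nitrogen path, 0.91, is smaller than that at the transition state of the substituted carbon at terminal nitrogen path, 1.00, and at the transition state of the substituted carbon at terminal nitrogen path, N6-C7 and N5-C8 are about equally far along.

Do the paths part in how far the new bonds have come, or in what the two azide ends carry? The two paths are about the same in the mean share of their change in bond order that the two forming bonds have made, the charge on N6 and the charge on N5, all at the transition state.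

That leaves the alkyne carbons, which can be set side by side. One saddle point has a charge of -0.21 e on C7 at the transition state of the substituted carbon at substituted nitrogen path and a charge of 0.01 e on C8. The other has a charge of -0.18 e on C7 at the transition state of the substituted carbon at terminal nitrogen path and a charge of -0.03 e on C8.

One check remains: what do the energies at the geometry's own level give? The barrier in electronic energy above the separated molecules at B3LYP-D3(BJ)/def2-SVP in the gas phase on the substituted carbon at substituted nitrogen path, 8.7 kcal/mol, is lower than that on the substituted carbon at terminal nitrogen path, 13.4 kcal/mol.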